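What can be read off the drawing, before anything else is claimed? The reactant `Clc1ccccc1[C:3]1=[CH:1][CH2:8][N:6]=[N:7][CH2:5]1` is a six-membered ring with an ortho-chlorophenyl group on C3. C3 is doubly bonded to C1 and singly bonded to C5. C1 is joined to C8, and C5 and C8 are both methylene carbons. Each of them is bonded to one nitrogen of the ring azo unit: C5 to N7, and C8 to N6. The product side is just as plain: a diene with the aryl group on C3, and dinitrogen. So C8-N6 and C5-N7 break, N7-N6 rises to a triple bond, C8-C1 and C3-C5 each rise to a double bond, and C1-C3 drops to a single bond.

What might one conclude from that alone? The forecaster reasoned that losing so stable a triply bonded molecule, with the diene gaining conjugation to the aryl ring, should make the step strongly downhill. The transition state should then sit early on the path. The forecaster expected a barrier beneath that of a carbon-only retro-cycloaddition, since a double bond in the azo unit would only have to become a triple bond. The aryl group on C3 was expected to separate the two breaking bonds. If C8-N6 loosened first, radical character on C8 would spread across C1 and C3 onto the aryl ring. If C5-N7 loosened first, the aryl group would sit on the central carbon of the allylic array and should help less. C8-N6 was therefore expected to run ahead, yet the two breaks were expected to belong to one concerted event with a single transition state and no intermediate.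

Those claims need a scale before they can be tested. Energies are given in electronic energy at B3LYP-D3(BJ)/def2-SVP in the gas phase, unless something else is named, and a barrier is counted from the minimum at the reactant end of the path. The charges are IAO charges and the bond orders are of Wiberg's kind, in the IAO basis.

How high is the climb from the reactant? The calculation arrives at a barrier of 9.9 kcal/mol in electronic energy above the minimum at the reactant end of the path at B3LYP-D3(BJ)/def2-SVP in the gas phase. A second figure for the same climb is a barrier of 12.8 kcal/mol in electronic energy above the minimum at the reactant end of the path at ωB97M-V/def2-TZVP//B3LYP-D3(BJ)/def2-SVP in the gas phase. On the height: the blind forecast of 32.0 kcal/mol for the barrier in electronic energy above the minimum at the reactant end of the path at B3LYP-D3(BJ)/def2-SVP in the gas phase lies 22.1 kcal/mol over the calculated value.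

Where on the path does the top stand, and what has to be inspected there? The transition state lies at 28% of the stretch of the path in which the bonds change. The two breaking bonds are what to inspect here: 28% into the stretch of the path in which the bonds change, the electronic energy at B3LYP-D3(BJ)/def2-SVP in the gas phase stands at 9.9 kcal/mol above the minimum at the reactant end of the path; C8-N6 is 1.87 Å long (bond order 0.56), C5-N7 is 1.79 Å long (0.61). Regarding the place of the saddle point, the blind forecast that the transition state would be early holds: judged by how far the bond changes have come, the transition state is early.

Does one carbon-nitrogen bond outrun the other? The progress of each bond is the thing to ask for. C8-N6 and C5-N7 are about equally far along at the transition state. C8-N6 reaches half of its change at 33% of the stretch of the path in which the bonds change, and C5-N7 reaches half of its change at 37% of that stretch. As for the sequence of the two, the blind forecast that C8-N6 would change before C5-N7 along the path stays open: the calculation does not settle it.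

What remains of these bonds toward the product end, and where does the energy stand there? 96% into the stretch of the path in which the bonds change, the electronic energy at B3LYP-D3(BJ)/def2-SVP in the gas phase stands at 21.2 kcal/mol below the minimum at the reactant end of the path; C8-N6 is 2.52 Å long (bond order 0.05), C5-N7 is 2.49 Å long (0.06). Counting the stages of the path: the blind forecast that the path would run in one stage holds: the path has a single stage.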